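The structures as drawn, `CC/[CH:9]=[CH:6]/[CH:4]=[CH2:7].O=C[C:2](F)=[CH2:3]>>CC[C@H:9]1[CH:6]=[CH:4][CH2:7][CH2:3][C@:2]1(F)C=O`, put an ethyl group on C9 and both a fluorine and a formyl group on C2, while C7 and C3 are methylene ends carrying no substituent. The step drawn here, read from left to right, is a Diels-Alder reaction. C7-C3 and C9-C2 are the two new bonds, C4-C6 rises to a double bond, and C7-C4, C6-C9 and C3-C2 drop to single bonds. The product holds a ring of six carbon atoms, with the ethyl group and the fluorine on neighbouring ring carbons. The transition state discussed here is exo, with the formyl group s-cis to the reacting C3-C2 double bond.

The forecaster reasoned that the conjugated aldehyde would lower the barrier by pulling electron density out of the dienophile double bond. It thought that the fluorine on C2 and the ethyl group on C9 would press on the forming C9-C2 bond. It expected a barrier a bit above that of the unsubstituted case. The forecaster reasoned that converting two pi bonds into two sigma bonds should be strongly downhill. It expected the quaternary fluorinated carbon beside the ethyl-bearing carbon to cost some of that energy. It also expected the lost conjugation between aldehyde and alkene to cost energy. The forecaster concluded that the reaction should release somewhat less energy than the simple case of butadiene with ethylene.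

For the energies that come next, unless something else is named, an energy here is an electronic energy at ωB97M-V/def2-TZVP on geometries from B3LYP-D3(BJ)/def2-SVP in the gas phase and a barrier is counted from the separated molecules. The calculation finds a barrier of 17.7 kcal/mol above the separated molecules, in electronic energy at ωB97M-V/def2-TZVP//B3LYP-D3(BJ)/def2-SVP in the gas phase. The blind forecast of 18.0 kcal/mol for the barrier in electronic energy above the separated molecules at ωB97M-V/def2-TZVP//B3LYP-D3(BJ)/def2-SVP in the gas phase turned out 0.3 kcal/mol too high, which counts as a hit.

That figure is one of several for the same saddle point. Zero-point energy is the vibrational energy that a molecule retains at its lowest vibrational level. With this term the step shows a barrier of 19.4 kcal/mol above the separated molecules, in electronic energy with zero-point energy at ωB97M-V/def2-TZVP//B3LYP-D3(BJ)/def2-SVP in the gas phase. Enthalpy brings a barrier of 18.7 kcal/mol above the separated molecules, in enthalpy at ωB97M-V/def2-TZVP//B3LYP-D3(BJ)/def2-SVP in the gas phase. Free energy then gives a barrier of 32.2 kcal/mol above the separated molecules, in free energy (harmonic, 1 atm) at ωB97M-V/def2-TZVP//B3LYP-D3(BJ)/def2-SVP in the gas phase. The treatment of the low modes after Grimme gives a barrier of 33.0 kcal/mol above the separated molecules, in free energy (low modes after Grimme, 1 atm) at ωB97M-V/def2-TZVP//B3LYP-D3(BJ)/def2-SVP in the gas phase. A change of standard state yields a barrier of 30.3 kcal/mol above the separated molecules, in free energy (harmonic, 1 M) at ωB97M-V/def2-TZVP//B3LYP-D3(BJ)/def2-SVP in the gas phase. With both changes in place, the step shows a barrier of 31.1 kcal/mol above the separated molecules, in free energy (low modes after Grimme, 1 M) at ωB97M-V/def2-TZVP//B3LYP-D3(BJ)/def2-SVP in the gas phase.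

From which point is the climb counted? The separated molecules are one starting point, and the complex of the two partners is another. The same saddle point then stands at a barrier of 19.5 kcal/mol above the complex of the two partners, in electronic energy at ωB97M-V/def2-TZVP//B3LYP-D3(BJ)/def2-SVP in the gas phase. Its free-energy counterpart is a barrier of 22.3 kcal/mol above the complex of the two partners, in free energy (low modes after Grimme, 1 M) at ωB97M-V/def2-TZVP//B3LYP-D3(BJ)/def2-SVP in the gas phase.

What remains is where the step leads. The path has a reaction energy of -46.3 kcal/mol between the minima at the two ends of the path, in electronic energy at ωB97M-V/def2-TZVP//B3LYP-D3(BJ)/def2-SVP in the gas phase. The path also has a reaction energy of -42.3 kcal/mol between the minima at the two ends of the path, in electronic energy at B3LYP-D3(BJ)/def2-SVP in the gas phase. The step has a reaction energy of -48.2 kcal/mol between the separate, relaxed molecules of the two sides, in electronic energy at ωB97M-V/def2-TZVP//B3LYP-D3(BJ)/def2-SVP in the gas phase. The blind forecast of -36.0 kcal/mol for the reaction energy in electronic energy between the separate, relaxed molecules of the two sides at ωB97M-V/def2-TZVP//B3LYP-D3(BJ)/def2-SVP in the gas phase turned out 12.2 kcal/mol too high.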